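`O=c1o[cH:6][cH:3][cH:8][c:1]1C(F)(F)F.COB(OC)[C:5]#[CH:9]>>COB(OC)[C:5]1=[CH:9][C@H:6]2OC(=O)[C@:1]1(C(F)(F)F)[CH:8]=[CH:3]2`

`O=c1o[cH:6][cH:3][cH:8][c:1]1F.COB(OC)[C:5]#[CH:9]>>COB(OC)[C:5]1=[CH:9][C@@H:6]2OC(=O)[C@@:1]1(F)[CH:8]=[CH:3]2`

One class holds both reactions shown: taken from left to right as drawn, either one is a Diels-Alder reaction of a 2-pyrone with an alkyne.

The trifluoromethyl member and the fluoro member share one partner on the left-hand side: an alkyne with a dimethoxyboryl group on C5 and a hydrogen on C9. Each left-hand side also holds a pyrone ring with a carbonyl carbon next to the ring oxygen. Its remaining ring atoms run from C6, bonded to the ring oxygen, through C3 and C8 to C1, which is bonded to the carbonyl carbon. The right-hand side of each reaction is one bicyclic molecule. Its bridgeheads are C1 and C6, and three bridges link them: C5-C9, C8-C3 and the lactone unit of carbonyl carbon and ring oxygen. Two bonds form, C1-C5 and C6-C9, and no bond breaks. C5-C9 drops from a triple to a double bond, C8-C3 rises to a double bond, and C1-C8 and C3-C6 each drop to a single bond. The one group that is changed stands on C1: a trifluoromethyl group, bonded through its carbon, in the trifluoromethyl member, and a fluorine atom in the fluoro member. On the left-hand side, C1 is a ring carbon bonded to C8 and the carbonyl carbon, across the ring from C6. On the right-hand side, C1 is a bridgehead that holds C5 as well. On both sides the group sits directly on an atom whose bonds change.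

Right-hand side less left-hand side, taken between the separate, relaxed molecules of the two sides: that is either member's reaction energy; two reaction energies within 1.0 kcal/mol of each other are too close to call; otherwise the more negative one is named as the lower; the level B3LYP-D3(BJ)/def2-SVP and the gas phase are common to the four reaction energies; the structures of reactants and products were optimised once, at B3LYP-D3(BJ)/def2-SVP, and their harmonic frequencies come from that level too; in the free energies the temperature is 298.15 K and each molecule is an ideal gas at 1 atm; a product that is one molecule has less free motion than the two reactants had, and only the free energy counts that loss of entropy. For the reaction energy in electronic energy the calculation returns -33.3 kcal/mol for the trifluoromethyl member and -35.7 kcal/mol for the fluoro member; the difference comes to 2.4 kcal/mol, and the lower value belongs to the fluoro member. The reaction energies in free energy are -14.9 kcal/mol (the trifluoromethyl member) and -17.6 kcal/mol (the fluoro member), so that the fluoro member lies 2.7 kcal/mol lower. The fluoro member's reaction energy less the trifluoromethyl member's equals the energy of an exchange on paper, in which the fluoro member's reaction runs forwards and the trifluoromethyl member's backwards. Between electronic energy and free energy the shifts in reaction energy are +18.4 kcal/mol for the trifluoromethyl member, +18.1 kcal/mol for the fluoro member; with its sign, the difference is -2.4 kcal/mol before and -2.7 kcal/mol after the change, 0.3 kcal/mol apart. For this class the count runs over 533 pairs, which draw on 315 reactions: the median sizes are 17.9 kcal/mol for the shift of a reaction energy and 0.6 kcal/mol for the change of a difference; in eight pairs out of ten the change stays at 1.9 kcal/mol or less; for the 414 pairs that can be ranked in electronic energy, the ranking in free energy is the same in 359, reversed in 2 and too close to call in 53; this pair is part of that count. For a pair of the class that was not counted, estimate the difference in free energy by the one in electronic energy; eight times out of ten the two lie within 1.9 kcal/mol; the ranking is kept in 359 of 414 ranked pairs; the 0.6 kcal/mol of a difference compares with 17.9 kcal/mol for a reaction energy on its own: at least double; the 1.9 kcal/mol reflects how the differences scatter, not how accurate the harmonic treatment is. Carried over unchanged, this pair's difference would be off by 0.3 kcal/mol, within the 1.9 kcal/mol allowed; and the fluoro member keeps the lower reaction energy from electronic energy to free energy.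

How often such an estimate holds was counted on some computed cases of the class; for further cases it may hold less often.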